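I start with what is drawn: `CCC[C:4]1=[C:3](C(F)(F)F)[CH2:9][N:7]=[N:6][CH2:2]1>>CCC[C:4]([C:3](C(F)(F)F)=[CH2:9])=[CH2:2].[N:7]#[N:6]`. C4 carries the propyl group. C3 carries the trifluoromethyl group. These two carbons share the ring double bond. C2 sits next to C4 and is a methylene end. C9 sits next to C3 and is the other methylene end. N6 hangs on C2, N7 hangs on C9, and the two nitrogens share a double bond. The ring as drawn has six atoms.

Now the bookkeeping. C9-N7 breaks. C2-N6 breaks. N6-N7 rises to a triple bond and leaves as dinitrogen. C9-C3 rises to a double bond. C4-C2 rises to a double bond. C3-C4 drops to a single bond. So the ring opens into a diene with both substituents on its inner carbons.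

As drawn, from left to right, this step is a retro-Diels-Alder loss of dinitrogen from a 3,6-dihydropyridazine to a diene.

What should I expect before any number? The forecaster reasoned that ring azo compounds of this type should lose nitrogen on gentle heating. It expected a barrier beneath that of a carbon-only counterpart. The forecaster argued that two moderately weak carbon-nitrogen bonds would be traded for the nitrogen triple bond. It expected the new triple bond and the conjugated diene to make the step strongly downhill.

Two questions now: how high, and how far down.

How high comes first. Energies are given in electronic energy at ωB97M-V/def2-TZVP//B3LYP-D3(BJ)/def2-SVP in the gas phase, unless something else is named, and a barrier is counted from the reactant at its lowest located minimum. The saddle point stands at a barrier of 13.5 kcal/mol in electronic energy above the reactant at its lowest located minimum at ωB97M-V/def2-TZVP//B3LYP-D3(BJ)/def2-SVP in the gas phase. The blind forecast of 33.0 kcal/mol for the barrier in electronic energy above the reactant at its lowest located minimum at ωB97M-V/def2-TZVP//B3LYP-D3(BJ)/def2-SVP in the gas phase was 19.5 kcal/mol too high.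

The minimum at the reactant end of the path is a second starting point. That end of the path gives a barrier of 13.4 kcal/mol in electronic energy above the minimum at the reactant end of the path at ωB97M-V/def2-TZVP//B3LYP-D3(BJ)/def2-SVP in the gas phase.

Now I keep the geometries and change the level. The barrier in electronic energy above the reactant at its lowest located minimum in the gas phase, always with the saddle point and the minima on both sides as optimised at B3LYP-D3(BJ)/def2-SVP, comes to 10.8 kcal/mol at B3LYP-D3(BJ)/def2-SVP, 9.8 kcal/mol at B3LYP/6-31G(d), 14.6 kcal/mol at ωB97X-D/def2-TZVP and 13.5 kcal/mol at ωB97M-V/def2-TZVP. I single out one shift. Set against B3LYP-D3(BJ)/def2-SVP, ωB97X-D/def2-TZVP//B3LYP-D3(BJ)/def2-SVP raises the barrier, counted from the reactant at its lowest located minimum, by 3.8 kcal/mol, both in electronic energy in the gas phase.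

Last for the barrier, I take four further shifts, two at a time. Going from the gas phase to a conductor-like polarizable continuum model of toluene at B3LYP-D3(BJ)/def2-SVP, in electronic energy, raises the barrier, counted from the reactant at its lowest located minimum, by 1.2 kcal/mol, and going from the gas phase to the SMD (solvation model based on density) continuum model of toluene at B3LYP-D3(BJ)/def2-SVP, in electronic energy, raises the barrier, counted from the reactant at its lowest located minimum, by 1.7 kcal/mol. Then the other pair. Going from the gas phase to a conductor-like polarizable continuum model of acetonitrile at B3LYP-D3(BJ)/def2-SVP, in electronic energy, raises the barrier, counted from the reactant at its lowest located minimum, by 2.1 kcal/mol, and going from the gas phase to the SMD (solvation model based on density) continuum model of acetonitrile at B3LYP-D3(BJ)/def2-SVP, in electronic energy, raises the barrier, counted from the reactant at its lowest located minimum, by 3.0 kcal/mol.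

How far down does the step go? The path closes with a reaction energy in electronic energy between the minima at the two ends of the path at ωB97M-V/def2-TZVP//B3LYP-D3(BJ)/def2-SVP in the gas phase that comes to -36.0 kcal/mol. I also note a reaction energy in electronic energy between the minima at the two ends of the path at B3LYP-D3(BJ)/def2-SVP in the gas phase that comes to -30.9 kcal/mol. Then I take a reaction energy in electronic energy between the separate, relaxed molecules of the two sides at ωB97M-V/def2-TZVP//B3LYP-D3(BJ)/def2-SVP in the gas phase that comes to -34.3 kcal/mol. The blind forecast of -47.0 kcal/mol for the reaction energy in electronic energy between the separate, relaxed molecules of the two sides at ωB97M-V/def2-TZVP//B3LYP-D3(BJ)/def2-SVP in the gas phase was 12.7 kcal/mol too low.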